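The bonds to be made in `O=[C:9]=[CH2:7].C1C[CH:3]=[CH:5]O1>>O=[C:9]1[CH2:7][C@H:5]2OCC[C@@H:3]12` are C7-C5 and C9-C3. As drawn, from left to right, this step is a [2+2] cycloaddition of a ketene with an alkene to a cyclobutanone. C7-C9 drops to a single bond, and C3-C5 drops to a single bond; these are the two double bonds of the starting molecules that take part. The ketene, `[CH2:7]=[C:9]=O`, is a chain of three heavy atoms: a methylene carbon, C7, carrying two hydrogens; a central carbon, C9, carrying none; and an oxygen. C9 is double-bonded on one side to C7 and on the other to that oxygen, and the carbon-oxygen double bond is the same on both sides of the arrow. The alkene, `[CH:3]1=[CH:5]OCC1`, is a five-membered ring of one oxygen and four carbons. C3 and C5 are its two double-bonded carbons, each carrying one hydrogen. C5 is bonded directly to the ring oxygen. C3 is bonded to a ring methylene group, and a second methylene group leads from there back to the oxygen. Neither molecule carries any further substituent. The labels pair the ends: the methylene carbon C7 joins C5, the carbon next to the ring oxygen, and the central carbon C9 joins C3. The product, `O=[C:9]1[CH2:7][C@H:5]2OCC[C@@H:3]12`, has a new four-membered ring of C7, C9, C3 and C5, which shares its edge between C3 and C5 with the original five-membered ring. C9 is now a ketone carbon in that new ring, with C7 as a methylene group between C9 and C5, and C3 and C5 are drawn as stereocentres. In this class two molecules meet at the saddle point; level, geometries and harmonic frequencies: B3LYP-D3(BJ)/def2-SVP, gas phase; both barriers count from the separated molecules. Added here is the change in zero-point energy, the energy that a molecule's vibrations keep even at absolute zero. The barrier goes from 9.9 kcal/mol in electronic energy to 13.0 kcal/mol with zero-point energy: by +3.1 kcal/mol. In the 86 reactions counted for this class the median correction is +1.4 kcal/mol, four in five from +0.9 kcal/mol to +1.9 kcal/mol. Among these reactions a correction of +1.4 kcal/mol brought the electronic barrier to the one with zero-point energy, within a margin of 0.5 kcal/mol, in at least four cases in five. This reaction's own sum, 11.3 kcal/mol, misses the computed 13.0 kcal/mol by 1.7 kcal/mol: outside the margin.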